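On seeing `C[CH2:7][CH2:6][NH:4][NH:9]C(=O)O` and its two products, the forecaster thought of a fragmentation in which everything happens inside one small ring of reacting atoms. Read off the drawn structures, the job is plain enough. H9 sits on N9, the nitrogen that carries the carboxyl group. N9 is bonded to N4, N4 to C6, and C6 to C7. On the product side the former H9 is found on C7, and C7 has left as part of `C[CH3:7]`, while the remainder is `[CH2:6]=[NH+:4]/[N:9]=C(/[O-])O`, drawn with a positive formal charge on N4 and a negative one on an oxygen of the carboxyl group. The N9-H9 bond breaks, the C6-C7 bond breaks, and a new bond C7-H9 forms.

The forecaster reasoned that H9 would have to travel across a small ring and would arrive at C7 at a poor angle. It thought that the neighbouring groups should help somewhat: the carboxyl group could take up negative charge growing on N9, and the lone pair on N4 could support positive character growing at C6. The forecaster judged that this help would be limited, since the charge-separated product would stand alone in the gas phase and the departing carbon would carry nothing to steady it. The barrier was therefore expected to lie above that of ordinary fragmentations of this general kind.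

From the same argument the forecaster expected a costly reaction, and it reasoned that the saddle point should then look like the products. It pictured C6-C7 stretched a long way toward breaking. It also expected H9 to be pulled out from N9 beyond an ordinary bond of nitrogen to hydrogen.

Now to the optimised structures, starting with geometry. The carbon-carbon bond begins as C6-C7 measuring 1.53 Å at the reactant end of the path, and the saddle point has C6-C7 measuring 2.37 Å at the transition state. For this distance, the forecast of 2.15 Å for C6-C7 came out 0.22 Å too short. The bond that holds the travelling hydrogen starts as N9-H9 measuring 1.02 Å at the reactant end of the path; on top of the barrier the calculation finds N9-H9 measuring 1.30 Å at the transition state. The forecast of 1.35 Å for N9-H9 came out 0.05 Å too long, which counts as a hit. On the receiving side the structure shows C7-H9 measuring 1.39 Å, on the way to C7-H9 measuring 1.10 Å at the product end of the path.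

Distances alone do not tell how much bonding is left, and for that a convention is needed: charges are IAO charges and bond orders are Wiberg bond orders in the IAO basis, at B3LYP-D3(BJ)/def2-SVP. By that count, C6-C7 has covered 63% of the way to its product bond order at the transition state. For the hydrogen's old bond, N9-H9 has covered 49% of the way to its product bond order, and for its new one, C7-H9 has covered 48% of the way to its product bond order. Over the set, the three forming and breaking bonds have made 53% of their change in bond order on average. As to where the saddle point sits on the path, the blind forecast that the transition state would be late does not hold: the saddle point is central.

What remains is the height of the climb, and first its terms: the level is ωB97M-V/def2-TZVP//B3LYP-D3(BJ)/def2-SVP in the gas phase and the energies are given in electronic energy, unless something else is named; a barrier is counted from the minimum at the reactant end of the path. The two ends of the path are separated by a reaction energy of 36.2 kcal/mol in electronic energy between the minima at the two ends of the path at ωB97M-V/def2-TZVP//B3LYP-D3(BJ)/def2-SVP in the gas phase. The step itself comes out with a barrier of 77.5 kcal/mol in electronic energy above the minimum at the reactant end of the path at ωB97M-V/def2-TZVP//B3LYP-D3(BJ)/def2-SVP in the gas phase. Against that figure, the blind forecast of 58.0 kcal/mol for the barrier in electronic energy above the minimum at the reactant end of the path at ωB97M-V/def2-TZVP//B3LYP-D3(BJ)/def2-SVP in the gas phase came out 19.5 kcal/mol too low.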